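`C[CH:3]=[CH2:9].[H]/N=[CH:7]\[CH:1](C)C`

The ring of six atoms in which the bonds change, C1, H1, C3, C9, H7 and C7 at the saddle point, stands in this reaction: `C[CH:3]=[CH2:9].[H]/N=[CH:7]\[CH:1](C)C>>C[C:1](C)=[C:7]=N.C[CH2:3][CH3:9]`. The bonds that change in this step: two carbon-hydrogen bonds form, two carbon-hydrogen bonds break, a carbon-carbon single bond becomes a double bond and a carbon-carbon double bond becomes a single bond; the members of its class, steps that start from two molecules, drawn from a public data set and recomputed here, share this pattern. Membership goes by the changing bonds and by which of them share an atom, not by what else the molecules bear; the largest member has 10 non-hydrogen atoms. One reactant is propene, `[CH2:9]=[CH:3]C`: C3 carries a methyl group and one hydrogen, C9 is a terminal methylene carbon, and the two share the double bond C3-C9. The other reactant is an imine, `[H]/N=[CH:7]\[CH:1](C)C`, whose nitrogen bears one hydrogen of its own. Its carbon C7 carries the double bond to that nitrogen, the hydrogen H7 and a single bond to C1, and C1 carries two methyl groups and the hydrogen H1. H1 and H7 stand on adjacent carbons of the imine, and the adjacent carbons of propene take them up. H1 passes from C1 to C3: H1-C1 breaks and C3-H1 forms. H7 passes from C7 to C9: H7-C7 breaks and C9-H7 forms. In the same step C1-C7 rises to a double bond and C3-C9 drops to a single bond. New in the ketenimine `C[C:1](C)=[C:7]=N` is a carbon C7 that bears two double bonds, one to C1 and one to nitrogen, and a C1 that bears its two methyl groups alone. The other product is propane, `C[CH2:3][CH3:9]`, whose C3 is now a methylene carbon and whose C9 is a methyl carbon. The two barriers told here count from the separated molecules; in this class two molecules meet at the saddle point; all at B3LYP-D3(BJ)/def2-SVP in the gas phase, the geometries and harmonic frequencies too. No vibration is ever at rest; what all of them keep at absolute zero is the zero-point energy, and its change enters the barrier. This step's barrier: 52.0 kcal/mol in electronic energy, 47.6 kcal/mol with zero-point energy; the correction is -4.4 kcal/mol. Over 74 counted steps of the class: a median correction of -3.3 kcal/mol, -4.0 kcal/mol to -2.7 kcal/mol for four in five; this step's correction lies under that range. The rule to carry over: electronic barrier less 3.3 kcal/mol gives the barrier with zero-point energy, within 0.7 kcal/mol for at least four in five counted steps. Checked on this step itself: 48.7 kcal/mol from the rule, 47.6 kcal/mol from the calculation, a distance of 1.1 kcal/mol, outside the margin. On the same geometries the more reliable ωB97M-V/def2-TZVP gives this step an electronic barrier of 62.1 kcal/mol.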